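The forecaster thought at once of a carbonyl group pushed into a carbon-carbon single bond. That was its reading of the two reactants, `C[CH:3]=[O:6]` and `[H]/N=[CH:8]/[C:7](N)=O`, set beside the one product, `[H]/N=[CH:8]/[CH:3](C)[O:6][C:7](N)=O`.

The drawn structures say this much. In the reactants C8 carries the imine nitrogen and is bonded to C7, the carbon of the amide group. C3 is the aldehyde carbon, with a methyl group and a double bond to O6. In the product C3 stands between C8 and O6, and O6 is bonded to C7, which keeps its amino group and its own oxygen. Two bonds are new, C3-C8 forms and O6-C7 forms, while C7-C8 breaks. C3-O6 drops to a single bond. The reacting atoms C3, O6, C7 and C8 make a ring of four atoms at the transition state.

The forecaster reasoned that a four-centre swap of a single bond against a double bond would have poor orbital overlap. It expected no help from a catalyst, a proton shuttle or strong polarisation. The forecaster pictured some relief from polarity, with O6 attacking C7 as a nucleophile. It thought that C8 would then leave with carbanion-like character and attack C3. The forecaster judged that the imine would steady this carbanion character only weakly. It argued that the amino group should make C7 a weak electrophile, and that an aldehyde oxygen should be a poor nucleophile. From all this the forecaster concluded that the barrier should be very high.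

For the geometry, the forecaster assumed that the oxygen's attack on the acyl carbon would be the more advanced event, so it expected O6-C7 to be the tighter of the two new contacts. C3-C8 was expected to be the more stretched one, with C8 pictured as moving from C7 over to C3. The forecaster reasoned that such partial bonds would be close neither to the reactants nor to the product, so it expected a central transition state.

The RGD1 data set reports no path followed from this saddle point at a DFT level; it assigned the saddle point to this reaction with a trained classifier. The saddle point and the energies are the set's: electronic energies at B3LYP-D3/TZVP in the gas phase, each side as the set optimised it, each molecule on its own. Ours, at B3LYP-D3(BJ)/def2-SVP on the set's geometries, are the bond orders (Wiberg, IAO basis) and the IAO charges.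

Geometry comes first. For the new carbon-carbon contact, the optimised saddle point has a C3-C8 distance of 1.99 Å at the transition state. On that distance, the forecast of 2.05 Å for C3-C8 was 0.06 Å too long, which counts as a hit. The new carbon-oxygen contact shows an O6-C7 distance of 1.86 Å. The forecast of 1.75 Å for O6-C7 was 0.11 Å too short, which counts as a hit. The bond that has to go is found with a C7-C8 distance of 1.99 Å.

The bond orders describe the same picture in another currency. The old bond between the imine carbon and the amide carbon has a bond order of 0.36 for C7-C8, and the carbonyl bond of the aldehyde keeps a bond order of 1.27 for C3-O6. For the two new bonds, the bond order of O6-C7 at the transition state, 0.36, is smaller than that of C3-C8, 0.44. As shares of each bond's own change: C3-C8 stands at 45% of its change in bond order at the transition state, O6-C7 stands at 35% of its change in bond order, and C7-C8 stands at 62% of its change in bond order. By bond order, the forecaster's guess that the oxygen's attack on the acyl carbon would be the more advanced event does not hold. At the transition state, O6-C7 is less advanced than C7-C8. Over the whole ring, the three forming and breaking bonds have made 47% of their change in bond order on average at the transition state. As to the look of the saddle point, the blind forecast that the transition state would be central holds: this is a central transition state.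

Now the energies. The product side comes with a reaction energy that comes to -18.7 kcal/mol. The way back has a reverse barrier above the product that comes to 93.2 kcal/mol. In the forward direction the calculation gives a 74.5 kcal/mol barrier above the separate reactants. Against that figure, the blind forecast of 85.0 kcal/mol for the barrier was 10.5 kcal/mol too high.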